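Here is the one line on the board: `CC[N+:3](=[CH2:2])[O-:6].C[C:5](C)=[CH:1]C(F)(F)F>>CC[N:3]1[CH2:2][C@H:1](C(F)(F)F)[C:5](C)(C)[O:6]1`.

The forecaster reasoned that the two new bonds would not grow at one pace. It expected the bond from C2 to C1 to be the more advanced, since it reasoned that a withdrawing trifluoromethyl group on C1 and a less substituted end would both favour that bond. It reasoned that O6 would reach C5 more slowly, because the two methyl groups on C5 should make that carbon a poor acceptor at such a distance. The forecaster expected the carbon-oxygen distance at the saddle point to be clearly the longer of the two. The forecaster judged the transition state to be early, since it assumed that neither new bond would be much formed and that the alkene would still be close to a double bond. The forecaster reasoned that the trifluoromethyl group should help the barrier by lowering the orbital energy of the alkene. It expected the two methyl groups on C5 to add cost, and it thought this nitrone would not be very reactive. From these three considerations the forecaster inferred a single figure for the barrier.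

Now let us read the drawing slowly and then open the calculation.

As drawn, from left to right, this step is a 1,3-dipolar cycloaddition of a nitrone to an alkene.

Partner A is `[CH2:2]=[N+:3]([O-:6])CC`, which bears C2, N3 and O6, and partner B is `C[C:5](C)=[CH:1]C(F)(F)F`, which bears C1 and C5. C2 is a methylene carbon, double-bonded to N3. N3 carries an ethyl group and O6, with the positive formal charge on N3 and the negative one on O6. C1 and C5 share the double bond, C1 carrying the trifluoromethyl group and C5 the two methyl groups. C2-C1 forms and O6-C5 forms, and a five-membered ring closes with N3, C2, C1, C5 and O6 in it. In that ring C2-N3 and C1-C5 are drawn as single bonds. The path we follow here is the exo one.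

We begin at the saddle point, with the carbon-carbon contact. The optimised structure has a C2-C1 distance of 2.23 Å at the transition state. The forecast of 2.20 Å for C2-C1 was 0.03 Å too short, which counts as a hit. The carbon-oxygen contact stands at an O6-C5 distance of 2.10 Å. The forecast of 2.48 Å for O6-C5 was 0.38 Å too long. For scale, the product end of the path has a C2-C1 distance of 1.54 Å at the product end of the path and an O6-C5 distance of 1.46 Å.

Lengths alone leave us wanting a second measure, so we turn to bond orders. The bond orders are of Wiberg's kind, in the IAO basis, at B3LYP-D3(BJ)/def2-SVP. The bond order of C2-C1 at the transition state, 0.36, and that of O6-C5, 0.33, are about the same. In the same structure we find C2-N3 with a bond order of 1.41 at the transition state, C1-C5 with a bond order of 1.44 and N3-O6 with a bond order of 1.21. The path runs in one stage, and along the path C2-C1 and O6-C5 change together. C2-C1 and O6-C5 are about equally far along at the transition state. The two forming bonds have made 37% of their change in bond order on average at the transition state. The blind forecast that the transition state would be early holds: the transition state is early.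

With the geometry on the board, we can move to energies. The setting, unless another is named: free energy (low modes after Grimme, 1 M), ωB97M-V/def2-TZVP//B3LYP-D3(BJ)/def2-SVP, the gas phase, with a barrier measured from the complex of the two partners.

We take the frontier orbitals of the two molecules next. On that question, the gap from the HOMO of partner A to the LUMO of partner B at B3LYP-D3(BJ)/def2-SVP, 5.5 eV, is smaller than the gap from the HOMO of partner B to the LUMO of partner A at B3LYP-D3(BJ)/def2-SVP, 6.8 eV.

What does it cost to bring each molecule into its shape at the saddle point? The electronic distortion energy of partner B at B3LYP-D3(BJ)/def2-SVP in the gas phase, 11.2 kcal/mol, is smaller than that of partner A, 14.4 kcal/mol. Against that cost stands an electronic interaction energy of -20.8 kcal/mol between the two distorted partners at the transition state at B3LYP-D3(BJ)/def2-SVP in the gas phase.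

Over the step as a whole, the calculation has a reaction energy of -24.2 kcal/mol at ωB97M-V/def2-TZVP//B3LYP-D3(BJ)/def2-SVP in the gas phase, in free energy (low modes after Grimme, 1 M), between the minima at the two ends of the path.

That leaves the height of the climb, which we write down method by method. Level after level on the same structures (the saddle point and the minima on both sides, from B3LYP-D3(BJ)/def2-SVP), the barrier in free energy (low modes after Grimme, 1 M) above the complex of the two partners in the gas phase reads 15.9 kcal/mol at B3LYP-D3(BJ)/def2-SVP, 14.2 kcal/mol at PBE0-D3(BJ)/def2-SVP, 16.5 kcal/mol at PBE0-D3(BJ)/def2-TZVP, 19.7 kcal/mol at ωB97X-D/6-311+G(d,p) and 18.6 kcal/mol at ωB97M-V/def2-TZVP. The blind forecast of 18.5 kcal/mol for the barrier in free energy (low modes after Grimme, 1 M) above the complex of the two partners at ωB97M-V/def2-TZVP//B3LYP-D3(BJ)/def2-SVP in the gas phase was 0.1 kcal/mol too low, which counts as a hit.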